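How high is the barrier of this step, when one saddle point seems to carry so many different numbers?

Let us begin with the drawing: `C[C:9](=[O:6])/[CH:7]=[CH:3]/Cl.C/[CH:8]=[CH:2]/c1cc(F)cc(F)c1>>C[C:9]1=[CH:7][C@@H:3](Cl)[C@@H:8](C)[C@H:2](c2cc(F)cc(F)c2)[O:6]1`. One partner has chlorine on C3 and a methyl group and the carbonyl oxygen O6 on C9, with C7 between them. The other has a methyl group on C8 and the difluorophenyl ring on C2.

As drawn, from left to right, this step is a hetero-Diels-Alder reaction of a heterodiene with an alkene.

C3-C8 and O6-C2 are the two bonds that form, and the product ring has six atoms: O6, C2, C8, C3, C7 and C9. Alongside, C7-C9 rises to a double bond, while C3-C7, C9-O6 and C8-C2 each drop to a single bond.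

From the structures one would expect the carbonyl and the chlorine to pull density out of the chain. The forecaster reasoned that the fluorines would sap the ring of donor power, and it thought that the methyl on C8 would be only a weak donor. The forecaster judged the electronic match to be sensible but weak. A neutral thermal path with no Lewis acid should pay for that weak match in its barrier. The forecaster expected the reaction to release energy, because two pi bonds would be traded for a carbon-carbon and a carbon-oxygen sigma bond. Lost conjugation should partly offset that gain.

For all that comes next, the level is ωB97M-V/def2-TZVP//B3LYP-D3(BJ)/def2-SVP in the gas phase, the energies are given in electronic energy and a barrier is counted from the separated molecules, unless something else is named. The calculation gives a 22.9 kcal/mol barrier at ωB97M-V/def2-TZVP//B3LYP-D3(BJ)/def2-SVP in the gas phase, in electronic energy, above the separated molecules. On the height of this climb, the blind forecast of 27.0 kcal/mol for the barrier in electronic energy above the separated molecules at ωB97M-V/def2-TZVP//B3LYP-D3(BJ)/def2-SVP in the gas phase was 4.1 kcal/mol too high.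

Now take the kinds of energy one at a time. Next comes a 24.4 kcal/mol barrier at ωB97M-V/def2-TZVP//B3LYP-D3(BJ)/def2-SVP in the gas phase, in electronic energy with zero-point energy, above the separated molecules. The enthalpy of activation is the enthalpy difference between the transition state and the starting point, which includes the zero-point energy and the thermal energy of motion. For that quantity we have a 23.6 kcal/mol barrier at ωB97M-V/def2-TZVP//B3LYP-D3(BJ)/def2-SVP in the gas phase, in enthalpy, above the separated molecules. Moving to free energy, the harmonic treatment yields a 38.5 kcal/mol barrier at ωB97M-V/def2-TZVP//B3LYP-D3(BJ)/def2-SVP in the gas phase, in free energy (harmonic, 1 atm), above the separated molecules. Treating the low modes after Grimme gives us a 39.4 kcal/mol barrier at ωB97M-V/def2-TZVP//B3LYP-D3(BJ)/def2-SVP in the gas phase, in free energy (low modes after Grimme, 1 atm), above the separated molecules. Changing the standard state leaves us with a 37.5 kcal/mol barrier at ωB97M-V/def2-TZVP//B3LYP-D3(BJ)/def2-SVP in the gas phase, in free energy (low modes after Grimme, 1 M), above the separated molecules.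

So far, every count began at the separated molecules. The two partners can also form a complex, and the count can start there. From that complex, the path shows a 28.6 kcal/mol barrier at ωB97M-V/def2-TZVP//B3LYP-D3(BJ)/def2-SVP in the gas phase, in electronic energy, above the complex of the two partners. The same zero carries a 31.5 kcal/mol barrier at ωB97M-V/def2-TZVP//B3LYP-D3(BJ)/def2-SVP in the gas phase, in free energy (low modes after Grimme, 1 M), above the complex of the two partners. Counted from the complex of the two partners the barrier in electronic energy at B3LYP-D3(BJ)/def2-SVP in the gas phase is 8.2 kcal/mol higher than counted from the separated molecules. Keep basis-set superposition in mind: with a double-zeta basis, partners that sit close use each other's basis functions, so the complex and the saddle point both come out a few kcal/mol too low relative to the separated molecules.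

Where does the step lead? The step has a reaction energy of -31.4 kcal/mol at ωB97M-V/def2-TZVP//B3LYP-D3(BJ)/def2-SVP in the gas phase, in electronic energy, between the separate, relaxed molecules of the two sides. The path shows a reaction energy of -23.2 kcal/mol at ωB97M-V/def2-TZVP//B3LYP-D3(BJ)/def2-SVP in the gas phase, in electronic energy, between the minima at the two ends of the path. It also carries a reaction energy of -19.3 kcal/mol at B3LYP-D3(BJ)/def2-SVP in the gas phase, in electronic energy, between the minima at the two ends of the path. The blind forecast of -20.0 kcal/mol for the reaction energy in electronic energy between the separate, relaxed molecules of the two sides at ωB97M-V/def2-TZVP//B3LYP-D3(BJ)/def2-SVP in the gas phase was 11.4 kcal/mol too high.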